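Two bonds have to be made in `CC(=O)/[CH:3]=[N+:8](/C)[CH2-:9].O=C1OC(=O)[CH:7]=[CH:2]1>>CC(=O)[C@H:3]1[N:8](C)[CH2:9][C@H:7]2C(=O)OC(=O)[C@@H:2]12`: C3-C2 and C9-C7. No bond has to be broken outright; C2-C7 and C3-N8 each drop to a single bond. The step drawn here, read from left to right, is a 1,3-dipolar cycloaddition of an azomethine ylide to an alkene.

Read the left partner, `[CH2-:9]/[N+:8](C)=[CH:3]\C(C)=O`, atom by atom. C3 carries the acetyl group and a hydrogen, and it is double-bonded to N8. N8 carries a methyl group and the formal positive charge. C9 is the methylene end on N8, with the formal negative charge. The other partner, `O=C1[CH:2]=[CH:7]C(=O)O1`, is a five-membered ring with one oxygen and two carbonyl groups. C2 and C7 are its remaining ring atoms, joined by the double bond, and each of them is bonded to one carbonyl carbon. C3 has to bond to C2 and C9 has to bond to C7, so a new ring closes through C3, N8, C9, C7 and C2. C2 and C7 then belong to the old ring and the new one alike. The product, `CC(=O)[C@@H:3]1[C@@H:2]2C(=O)OC(=O)[C@@H:7]2[CH2:9][N:8]1C`, still has the acetyl group on C3 and the methyl group on N8. The path followed here is the exo one, s-cis at the carbonyl group on C3.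

Now to the calculation: what follows is electronic energy at B3LYP-D3(BJ)/def2-SVP in the gas phase, with each barrier counted from the complex of the two partners, wherever nothing else is named. For the bonds, by bond order is meant the Wiberg bond order in the IAO basis, by charge the IAO charge.

Look at C3-C2 and C9-C7 on the computed path: the point at 2% of the stretch of the path in which the bonds change has an electronic energy at B3LYP-D3(BJ)/def2-SVP in the gas phase of 0.6 kcal/mol above the complex of the two partners, with 2.74 Å for C3-C2 (bond order 0.12), 2.58 Å for C9-C7 (0.14).

Where on this stretch does the transition state lie? The transition state comes at 23% of the stretch of the path in which the bonds change. Judged by how far the bond changes have come at the transition state, 20% on average (under 40% early, over 60% late), the transition state is early; the per cent of the stretch says where it lies on the way, which is another measure.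

How high is that transition state? The calculation finds a barrier of 1.5 kcal/mol in electronic energy above the complex of the two partners at B3LYP-D3(BJ)/def2-SVP in the gas phase. Right beside it stands a barrier of 2.8 kcal/mol in electronic energy above the complex of the two partners at ωB97M-V/def2-TZVP//B3LYP-D3(BJ)/def2-SVP in the gas phase.

Do C9-C7 and C3-C2 change together or one after the other? Along the path C9-C7 changes before C3-C2. At which point of the stretch is each of them half changed? C9-C7 is half changed at 40% of the stretch of the path in which the bonds change, and C3-C2 is half changed at 62% of that stretch. Along the path the bonds change in one stage.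

Then check C3-C2 and C9-C7 again: the point at 75% of the stretch of the path in which the bonds change has an electronic energy at B3LYP-D3(BJ)/def2-SVP in the gas phase of 19.1 kcal/mol below the complex of the two partners, with 2.05 Å for C3-C2 (bond order 0.64), 1.63 Å for C9-C7 (0.89).

At 75% of that stretch the path is not yet at its end: the energy there lies 19.4 kcal/mol above the minimum at the product end of the path. The step has a reaction energy that comes to -38.5 kcal/mol in electronic energy between the minima at the two ends of the path at B3LYP-D3(BJ)/def2-SVP in the gas phase. For steps of this kind the more reliable ωB97M-V/def2-TZVP puts the reaction energy about 9 kcal/mol lower than B3LYP-D3(BJ)/def2-SVP does, which would make it about -48 kcal/mol for this step.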